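`CC(C)Oc1ccc[n:1]c1.C[C:8](=[O:7])[O:5][OH:3]`

The ring nitrogen N1 of `CC(C)Oc1ccc[n:1]c1` has two ring carbons as its neighbours, and both of these carry hydrogen alone. The isopropoxy group stands on a ring carbon that is separated from N1 by one further ring carbon. In `C[C:8](=[O:7])[O:5][OH:3]` a methyl group sits on C8, which is double-bonded to O7 and single-bonded to O5. O5 links on to O3, and O3 holds H3, so the peroxide chain runs from C8 through O5 and O3 to H3. The reaction as drawn is `CC(C)Oc1ccc[n:1]c1.C[C:8](=[O:7])[O:5][OH:3]>>CC(C)Oc1ccc[n+:1]([O-:3])c1.C[C:8]([OH:7])=[O:5]`. The step drawn here, read from left to right, is an oxidation of a pyridine at nitrogen to its N-oxide by a peracid. N1-O3 and H3-O7 form, and O3-H3 and O3-O5 break. C8-O7 drops to a single bond and O5-C8 rises to a double bond. O3 thus passes from O5 to N1, where the drawing gives N1 a formal positive charge and O3 a formal negative charge. H3 passes from O3 to O7, so O7 carries the hydroxyl group on the right-hand side and O5 is the carbonyl oxygen.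

For the path that runs from these structures, the level is B3LYP-D3(BJ)/def2-SVP in the gas phase and the energies are given in electronic energy, unless something else is named; a barrier is counted from the complex of the two partners. The charges are IAO charges and the bond orders are of Wiberg's kind, in the IAO basis. Attention goes to N1 and O3, the pair of the new bond, and to O5 and H3, the two atoms that O3 is bonded to on the left-hand side: once 3% of the stretch of the path in which the bonds change lies behind, the electronic energy at B3LYP-D3(BJ)/def2-SVP in the gas phase has come to 17.2 kcal/mol above the complex of the two partners; N1-O3 measures 2.14 Å (bond order 0.13), H3-O7 measures 1.75 Å (0.10), O3-H3 measures 0.99 Å (0.74), O3-O5 measures 1.54 Å (0.84).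

Where does the transition state lie? 45% of the stretch of the path in which the bonds change lies before the transition state. The transition state carries a barrier in electronic energy above the complex of the two partners at B3LYP-D3(BJ)/def2-SVP in the gas phase that comes to 24.9 kcal/mol, set beside a barrier in electronic energy above the complex of the two partners at ωB97M-V/def2-TZVP//B3LYP-D3(BJ)/def2-SVP in the gas phase that comes to 30.4 kcal/mol. Is it early or late? Early or late is judged here by the bond orders: on average the four forming and breaking bonds have come 29% of their way at the transition state (early under 40%, late over 60%), which makes it early; the place on the way, in per cent of the stretch, is a second measure. And at the transition state itself, which of the bonds at O3 has come further? O3-O5 is further along than N1-O3 at the transition state, and at the transition state, O3-H3 is less advanced than O3-O5.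

Do the four bonds change together or one after the other? Along the path N1-O3 lags behind O3-O5. At which point of the stretch are the two bonds between heavy atoms half changed? O3-O5 is half changed at 41% of the stretch of the path in which the bonds change, and N1-O3 is half changed at 58% of that stretch. For the transfer of H3 between O3 and O7, along the path H3-O7 lags behind N1-O3, and along the path N1-O3 changes before O3-H3. The path runs in one stage.

Attention returns to O3 and its three neighbours N1, O5 and H3: once 98% of the stretch of the path in which the bonds change lies behind, the electronic energy at B3LYP-D3(BJ)/def2-SVP in the gas phase has come to 4.4 kcal/mol below the complex of the two partners; N1-O3 measures 1.39 Å (bond order 1.11), H3-O7 measures 1.09 Å (0.62), O3-H3 measures 1.47 Å (0.23), O3-O5 measures 2.29 Å (0.03). From the point at 98% of that stretch the energy has 30.0 kcal/mol yet to fall to the minimum at the product end of the path. The path carries a -34.4 kcal/mol reaction energy in electronic energy between the minima at the two ends of the path at B3LYP-D3(BJ)/def2-SVP in the gas phase.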